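Which bonds change in the step `C[C@@:4]1(C2OCCO2)[CH2:7][O:8][C:6]1=O>>C[C:4](C1OCCO1)=[CH2:7].O=[C:6]=[O:8]`, how does the path run from the reactant end to the product end, and how high is its barrier?

Start with the groups on the reacting atoms. C4 is a quaternary carbon: it carries a methyl group and a dioxolanyl group, and its two remaining bonds run to the methylene carbon C7 and the carbonyl carbon C6. C7 bears two hydrogens and is bonded to the ring oxygen O8. C6 bears the carbonyl oxygen and is bonded to O8 as well, so C4, C7, O8 and C6 are linked in a ring. The lactone ring of the reactant `C[C@@]1(C2OCCO2)COC1=O` has four members. The dioxolanyl group is a ring of its own, with five members and two oxygens, attached through the carbon between those oxygens. Neither the methyl group nor the dioxolanyl group has a bond that changes in this step.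

Comparing the two sides of the arrow gives the changes. Two bonds break, C4-C6 and C7-O8. C4-C7 rises to a double bond and O8-C6 rises to a double bond. The products are the alkene `[CH2:7]=[C:4](C)C1OCCO1` and carbon dioxide, `O=[C:6]=[O:8]`. Atom by atom, C7 starts with bonds to C4 and O8 and keeps only C4 as a heavy neighbour. C6 starts with three heavy neighbours, C4 and two oxygens, and keeps the two oxygens. O8 starts between two carbons and stays on C6 alone. As drawn, from left to right, this step is a loss of carbon dioxide from a beta-lactone ([2+2] cycloreversion to an alkene).

What can be reasoned from these structures alone? The forecaster reasoned that two ring bonds had to stretch in concert through a four-centre arrangement with poor overlap. It expected that demand to set the height of the barrier for a gas-phase loss of carbon dioxide from a lactone with only alkyl-type groups. The forecaster thought that C7-O8 was the weaker and more polarizable of the two bonds. It expected C7-O8 to break ahead of C4-C6. C4-C6 would lag behind and would let carbon dioxide go only then. The forecaster reasoned that the methyl group and the dioxolanyl group on C4 were only weakly donating. Groups of that kind should leave no discrete zwitterion on the way, so the path should pass a single transition state in one stage. The forecaster expected that transition state to be central because heavy bond reorganisation would be balanced by a large release of energy.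

Now to the path itself. Unless something else is named, an energy here is an electronic energy at B3LYP-D3(BJ)/def2-SVP in the gas phase, and a barrier is counted from the minimum at the reactant end of the path. The charges are IAO charges and the bond orders are of Wiberg's kind, in the IAO basis.

The two ring bonds that break are the ones to watch on the way up. In the calculation, at 24% of the stretch of the path in which the bonds change the electronic energy at B3LYP-D3(BJ)/def2-SVP in the gas phase is 26.7 kcal/mol above the minimum at the reactant end of the path, with C4-C6 at 1.62 Å (bond order 0.82), C7-O8 at 1.89 Å (0.69).

Where on the path does the transition state lie? The transition state lies at 53% of the stretch of the path in which the bonds change. As to its position, the blind forecast that the transition state would be central holds: judged by how far the bond changes have come, the transition state is central.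

How high is that point? The climb comes out as a barrier of 40.5 kcal/mol in electronic energy above the minimum at the reactant end of the path at B3LYP-D3(BJ)/def2-SVP in the gas phase. Beside it stands a barrier of 44.7 kcal/mol in electronic energy above the minimum at the reactant end of the path at ωB97M-V/def2-TZVP//B3LYP-D3(BJ)/def2-SVP in the gas phase. The blind forecast of 42.0 kcal/mol for the barrier in electronic energy above the minimum at the reactant end of the path at B3LYP-D3(BJ)/def2-SVP in the gas phase lies 1.5 kcal/mol over the calculated value and counts as a hit.

Do the two ring bonds change together or one after the other? The place to look is the saddle point, and then the point at which each bond has gone through the middle of its change. At the transition state, C7-O8 is further along than C4-C6. For the two bonds separately, C7-O8 reaches half of its change at 42% of the stretch of the path in which the bonds change, and C4-C6 reaches half of its change at 55% of that stretch. On the sequence of the two breaking bonds, the blind forecast that C7-O8 would change before C4-C6 along the path has the numbers leaning in its favour: they put C7-O8 ahead, though not by enough on every measure for a firm call. The forecast that the path would run in one stage holds: the path runs in one stage.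

What remains of the two ring bonds on the far side of the saddle point? The last point to inspect is close to the end of the stretch in which they change. There, at 95% of the stretch of the path in which the bonds change the electronic energy at B3LYP-D3(BJ)/def2-SVP in the gas phase is 15.7 kcal/mol above the minimum at the reactant end of the path, with C4-C6 at 2.22 Å (bond order 0.09), C7-O8 at 2.31 Å (0.02).

The point at 95% of that stretch is not the path's end: its energy stands 31.3 kcal/mol above the minimum at the product end of the path. The calculation gives a -15.6 kcal/mol reaction energy in electronic energy between the minima at the two ends of the path at B3LYP-D3(BJ)/def2-SVP in the gas phase.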